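`COC(=O)OC(C)(C)[C:6]#[CH:2].C1CO[BH:7]O1>>COC(=O)OC(C)(C)[C:6](=[CH2:2])[B:7]1OCCO1`

`CC(C)(C(F)(F)F)[C:6]#[CH:2].C1CO[BH:7]O1>>CC(C)(C(F)(F)F)[C:6](=[CH2:2])[B:7]1OCCO1`

Read from left to right, both reactions drawn here are of one class: each is a hydroboration of an alkyne by a free monomeric borane, boron and hydrogen adding to one side over four centres.

The methoxycarbonyloxy member and the trifluoromethyl member differ in a single group on the alkyne: the methoxycarbonyloxy group is joined through an oxygen atom, and the trifluoromethyl group through its carbon atom. Each alkyne is terminal. C2 is the end carbon and bears one hydrogen; C6 is the inner alkyne carbon and is bonded to a saturated carbon that carries two methyl groups and the varied group. That saturated carbon has no label and neither gains nor loses a bond. The varied group stands on it, one carbon away from C6. The partner in both members is the same borane: B7 lies in a five-membered ring with two oxygen atoms and two methylene carbons, and it bears the hydrogen H7. Both reactions change the same bonds. C6-B7 forms, C2-H7 forms and B7-H7 breaks, while C6-C2 drops to a double bond. Each product is an alkene with a terminal methylene at C2, which holds the former H7 and its original hydrogen. C6 bears the boron ring and the saturated carbon with its methyl groups and varied group. The five-membered ring and the varied group are drawn unchanged from reactant to product.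

Two barriers that lie 1.0 kcal/mol or less apart count as too close to call; all barriers here are electronic energies from one level, B3LYP-D3(BJ)/def2-SVP; one set of geometries, from the gas phase, serves both media; a barrier means, for both members, the height above the separated molecules. The methoxycarbonyloxy member's barrier stands at 25.3 kcal/mol and the trifluoromethyl member's at 29.6 kcal/mol in the gas phase, a gap of 4.3 kcal/mol with the methoxycarbonyloxy member as the lower. In a conductor-like polarizable continuum model of acetonitrile the calculation gives 26.5 kcal/mol for the methoxycarbonyloxy member and 29.9 kcal/mol for the trifluoromethyl member; between the two lies a gap of 3.4 kcal/mol, the methoxycarbonyloxy member being the lower. Set against the gas phase, the conductor-like model of acetonitrile moves the methoxycarbonyloxy member's barrier by +1.2 kcal/mol and the trifluoromethyl member's by +0.3 kcal/mol; the gap between the two, counted as the trifluoromethyl member's barrier less the methoxycarbonyloxy member's, changes from +4.3 kcal/mol to +3.4 kcal/mol, by 0.9 kcal/mol. Among 37 counted pairs that 43 reactions of the class form, 1.0 kcal/mol is the median size of a barrier's move and 0.5 kcal/mol that of a gap's; eight of ten gaps move by 1.3 kcal/mol or less; where the gap is called in the gas phase, in 30 pairs, the order holds in the conductor-like model of acetonitrile in 30, turns in none and is too close to call in none; this pair is among those counted. With a further pair of the class in view, the gap in the conductor-like model of acetonitrile is usually found within 1.3 kcal/mol of the gap in the gas phase; against a gap's 0.5 kcal/mol, a barrier's own median move is 1.0 kcal/mol: twice as much or more; how true the continuum model is lies outside these numbers. This pair's own move of the gap, 0.9 kcal/mol, lies within the 1.3 kcal/mol that covers eight cases of ten; and the order stands: the lower barrier is the methoxycarbonyloxy member's in the gas phase and in the conductor-like model of acetonitrile.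

How often such an estimate holds was counted on some computed cases of the class; for further cases it may hold less often.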